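`O=[C:5]=[CH:6]Br.CCOC[CH:4]=[O:9]`

Read from the structures as drawn, C6 of `O=[C:5]=[CH:6]Br` bears a bromine atom and one hydrogen atom, and C5 next to it bears no substituent apart from the terminal oxygen atom, to which it is doubly bonded. C5 is also doubly bonded to C6, and this molecule is bromoketene. The partner, `CCOC[CH:4]=[O:9]`, is ethoxyacetaldehyde. Its formyl carbon C4 carries one hydrogen atom and is doubly bonded to O9. Next to C4 stands a methylene carbon, which holds the ethoxy group through the ether oxygen.

Two bonds form in this step. C6 joins C4 in the new bond C6-C4, and C5 joins O9 in the new bond C5-O9. C6-C5 drops to a single bond, and C4-O9 drops to a single bond. All atoms of both molecules stay in the product, and nothing leaves. The drawings show which bonds change and leave open in what sequence they do so.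

The product is `CCOC[C@H:4]1[C@H:6](Br)[C:5](=O)[O:9]1`. It is a lactone, with a four-membered ring of three carbon atoms and one oxygen atom. C5 is now the carbonyl carbon of the ring, and it keeps the oxygen atom that was terminal in bromoketene. It is bound to the ring oxygen O9 on one side and to C6 on the other. C6 keeps its bromine atom and its hydrogen atom, and it is bound to C4. C4 keeps its hydrogen atom and the methylene carbon, so the ethoxymethyl group hangs from the ring at C4, and C4 is bound to O9. The bromine atom and the ethoxymethyl group therefore stand on neighbouring ring carbons. Both C4 and C6 are stereocentres, and the drawing specifies the configuration of each. The ethoxy group itself keeps all its connections from aldehyde to product.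

This reaction's class has a card, which rests on 30 reactions of our own computing; each is, as drawn, a [2+2] cycloaddition of a ketene with a carbonyl compound to a beta-lactone, and has a path that joins its two ends; all of them pair a monosubstituted ketene with an aliphatic aldehyde, vary in the group on the ketene's end carbon and in the group on the methylene carbon beside the formyl group, and have a halogen and a group bound through O, N, S or Se as their varied groups. Energies are electronic energies at ωB97M-V/def2-TZVP//B3LYP-D3(BJ)/def2-SVP in the gas phase; a barrier counts from the separated molecules. The card's median barrier is 16.5 kcal/mol, and eight of ten of its barriers lie between 10.9 kcal/mol and 19.7 kcal/mol. Tried on its own members, each left out in turn, the median of the others misses the calculated barrier by 3.2 kcal/mol on the mean; 40% of these estimates lie within two kcal/mol. The card's estimate for this reaction, made without it, comes to 16.2 kcal/mol. The calculation gives a barrier of 18.3 kcal/mol. Among the card's barriers this one lies inside the span that holds eight of ten. The estimate came out 2.1 kcal/mol too low, a miss smaller than the card's mean error of 3.2 kcal/mol. At the saddle point, for C6-C4 the card's middle eight tenths run from 2.22 Å to 2.50 Å, the card's estimate is 2.35 Å, the calculated length 2.33 Å; for C5-O9 the card's middle eight tenths run from 1.63 Å to 1.90 Å, the card's estimate is 1.79 Å, the calculated length 1.77 Å. The saddle point is early, judged by how far the bond changes have come.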